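`COC(=O)[C:6](C(C)=O)=[N+:4]=[N-:3].FC(F)(F)[C:9]#[CH:1]`

If I keep one set of optimised structures and change only the level of theory, how far does the barrier of this step differ?

Let us begin with the structures, before any energy. The diazo carbon C6 carries two groups, a methyl ester group and an acetyl group, and it is bonded to N4, which in turn is bonded to the terminal N3. The other molecule is an alkyne with two different ends: C9 bears the trifluoromethyl group, and C1 bears a hydrogen. Written out with labels, the reaction is `COC(=O)[C:6](C(C)=O)=[N+:4]=[N-:3].FC(F)(F)[C:9]#[CH:1]>>COC(=O)[C@@:6]1(C(C)=O)[N:4]=[N:3][C:9](C(F)(F)F)=[CH:1]1`. As drawn, from left to right, this step is a 1,3-dipolar cycloaddition of a diazo compound to an alkyne.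

Reading across the arrow, C6-C1 is a new bond and N3-C9 is a new bond. A five-membered ring closes in the product, with C6, N4, N3, C9 and C1 as its members. C6-N4 drops to a single bond, and C1-C9 drops to a double bond. The ester and acetyl groups both stay on C6, and the trifluoromethyl group stays on C9, now bonded to N3.

At the saddle point between these two sides, the reacting atoms form a ring of five atoms. That saddle point and the minima on both sides were optimised at B3LYP-D3(BJ)/def2-SVP. Every other level here is a single point on those same geometries. Two questions are open. What does each other level do to the barrier, set against the level of the geometry? And how high is the barrier at each of them?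

What follows is electronic energy at B3LYP-D3(BJ)/def2-SVP in the gas phase wherever nothing else is named, with each barrier counted from the separated molecules.

Take the dispersion term of the geometry's own level first. At B3LYP-D3(BJ)/def2-SVP, in electronic energy, the D3(BJ) dispersion term lowers the barrier, counted from the separated molecules, by 7.4 kcal/mol. Now the other levels, one at a time. Set against B3LYP-D3(BJ)/def2-SVP, B3LYP-D3(BJ)/6-31G(d)//B3LYP-D3(BJ)/def2-SVP lowers the barrier, counted from the separated molecules, by 1.5 kcal/mol, both in electronic energy in the gas phase. What of the next one? Set against B3LYP-D3(BJ)/def2-SVP, M06-2X/6-311+G(d,p)//B3LYP-D3(BJ)/def2-SVP raises the barrier, counted from the separated molecules, by 4.4 kcal/mol, both in electronic energy in the gas phase. And the one after that? Set against B3LYP-D3(BJ)/def2-SVP, M06-2X/6-31G(d)//B3LYP-D3(BJ)/def2-SVP raises the barrier, counted from the separated molecules, by 2.4 kcal/mol, both in electronic energy in the gas phase. One shift remains. Set against B3LYP-D3(BJ)/def2-SVP, ωB97X-D/6-311+G(d,p)//B3LYP-D3(BJ)/def2-SVP raises the barrier, counted from the separated molecules, by 5.2 kcal/mol, both in electronic energy in the gas phase.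

Now the barriers themselves, in that same order of levels. The barrier in electronic energy above the separated molecules in the gas phase, always with the saddle point and the minima on both sides as optimised at B3LYP-D3(BJ)/def2-SVP, comes to 17.5 kcal/mol at B3LYP-D3(BJ)/def2-SVP, 24.9 kcal/mol at B3LYP/def2-SVP, 16.0 kcal/mol at B3LYP-D3(BJ)/6-31G(d), 21.9 kcal/mol at M06-2X/6-311+G(d,p), 19.9 kcal/mol at M06-2X/6-31G(d) and 22.8 kcal/mol at ωB97X-D/6-311+G(d,p).

And the reaction energies? The same levels come in the same order, now for the two sides of the arrow. The sequence opens with a reaction energy of -41.8 kcal/mol in electronic energy between the separate, relaxed molecules of the two sides at B3LYP-D3(BJ)/def2-SVP in the gas phase. Next come a reaction energy of -34.9 kcal/mol in electronic energy between the separate, relaxed molecules of the two sides at B3LYP/def2-SVP//B3LYP-D3(BJ)/def2-SVP in the gas phase and a reaction energy of -44.5 kcal/mol in electronic energy between the separate, relaxed molecules of the two sides at B3LYP-D3(BJ)/6-31G(d)//B3LYP-D3(BJ)/def2-SVP in the gas phase. After them stand a reaction energy of -40.4 kcal/mol in electronic energy between the separate, relaxed molecules of the two sides at M06-2X/6-311+G(d,p)//B3LYP-D3(BJ)/def2-SVP in the gas phase and a reaction energy of -45.4 kcal/mol in electronic energy between the separate, relaxed molecules of the two sides at M06-2X/6-31G(d)//B3LYP-D3(BJ)/def2-SVP in the gas phase. The sequence closes with a reaction energy of -43.1 kcal/mol in electronic energy between the separate, relaxed molecules of the two sides at ωB97X-D/6-311+G(d,p)//B3LYP-D3(BJ)/def2-SVP in the gas phase.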